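`CCO[C:9]1=[CH:4][C@@:8](C)([C:1](=O)OC)[CH:3]=[CH:6]1`

The reactant is built on a five-membered carbon ring. Its quaternary carbon C8 carries a methyl group and the ester group, attached through the carbonyl carbon C1. C8 stands between C3 and C4, C3 bears a hydrogen, and the ethoxy group sits on C9, which is bonded to C4 and C6. C9-C4 and C3-C6 are drawn as double bonds. The reaction as drawn is `CCO[C:9]1=[CH:4][C@@:8](C)([C:1](=O)OC)[CH:3]=[CH:6]1>>CCO[C:9]1=[CH:6][C@H:3]([C:1](=O)OC)[C:8](C)=[CH:4]1`. Read from left to right, C1-C8 breaks and C1-C3 forms, so the ester group moves to the neighbouring ring carbon and the methyl group stays on C8. In the same step C3-C6 drops to a single bond and C8-C4 rises to a double bond, while C9-C4 drops to a single bond and C6-C9 rises to a double bond. As drawn, from left to right, this step is a [1,5]-sigmatropic shift of an acyl group around a cyclopentadiene ring.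

The forecaster reasoned that the ester group should migrate more easily than a methyl group would. It reasoned that the carbonyl carbon could accept electron density through its empty pi orbital in the bridging geometry. The ethoxy group was thought to help stabilise an electron-poor bridging transition state. The forecaster reasoned that the migrating group would have to lean over the ring. For the reaction energy, the forecaster reasoned that the product would gain a trisubstituted alkene at C8. It reasoned that the product would give up the quaternary centre and would carry the ester group on a carbon bearing hydrogen. The product was therefore expected to lie below the reactant in energy.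

For the energies that answer these questions, unless something else is named, an energy here is an electronic energy at ωB97M-V/def2-TZVP on geometries from B3LYP-D3(BJ)/def2-SVP in the gas phase, and a barrier is counted from the reactant at its lowest located minimum. The calculation finds a 33.2 kcal/mol barrier in electronic energy above the reactant at its lowest located minimum at ωB97M-V/def2-TZVP//B3LYP-D3(BJ)/def2-SVP in the gas phase. The blind forecast of 32.0 kcal/mol for the barrier in electronic energy above the reactant at its lowest located minimum at ωB97M-V/def2-TZVP//B3LYP-D3(BJ)/def2-SVP in the gas phase was 1.2 kcal/mol too low, which counts as a hit.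

The same saddle point can be taken to other levels. Side by side, the barrier in electronic energy above the reactant at its lowest located minimum in the gas phase, always with the saddle point and the minima on both sides as optimised at B3LYP-D3(BJ)/def2-SVP, comes to 29.8 kcal/mol at B3LYP-D3(BJ)/def2-SVP, 30.6 kcal/mol at M06-2X/6-31G(d), 31.6 kcal/mol at M06-2X/def2-TZVP, 28.6 kcal/mol at PBE0-D3(BJ)/def2-SVP and 33.2 kcal/mol at ωB97M-V/def2-TZVP. Three shifts then relate these numbers to the level of the geometries. Going from B3LYP-D3(BJ)/def2-SVP to M06-2X/6-31G(d)//B3LYP-D3(BJ)/def2-SVP, in electronic energy in the gas phase, moves the barrier, counted from the reactant at its lowest located minimum, by 0.8 kcal/mol, which counts as about the same. Going from B3LYP-D3(BJ)/def2-SVP to M06-2X/def2-TZVP//B3LYP-D3(BJ)/def2-SVP, in electronic energy in the gas phase, raises the barrier, counted from the reactant at its lowest located minimum, by 1.8 kcal/mol. Going from B3LYP-D3(BJ)/def2-SVP to PBE0-D3(BJ)/def2-SVP//B3LYP-D3(BJ)/def2-SVP, in electronic energy in the gas phase, lowers the barrier, counted from the reactant at its lowest located minimum, by 1.2 kcal/mol.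

The step ends with a reaction energy of -6.4 kcal/mol in electronic energy between the minima at the two ends of the path at ωB97M-V/def2-TZVP//B3LYP-D3(BJ)/def2-SVP in the gas phase. It also comes with a reaction energy of -7.2 kcal/mol in electronic energy between the minima at the two ends of the path at B3LYP-D3(BJ)/def2-SVP in the gas phase. The calculation adds a reaction energy of -3.4 kcal/mol in electronic energy between the separate, relaxed molecules of the two sides at ωB97M-V/def2-TZVP//B3LYP-D3(BJ)/def2-SVP in the gas phase. The blind forecast of -4.0 kcal/mol for the reaction energy in electronic energy between the separate, relaxed molecules of the two sides at ωB97M-V/def2-TZVP//B3LYP-D3(BJ)/def2-SVP in the gas phase was 0.6 kcal/mol too low, which counts as a hit.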